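A: Here are the structures alone: `C[C:1](=O)[O:6]/[C:4](C)=[CH:8]\[C:7](C)=[N:5]\CC#N>>C[C:1](=O)[N:5](CC#N)/[C:7](C)=[CH:8]\[C:4](C)=[O:6]`. The forecaster pictured C1 going over from O6 to N5 within one cyclic arrangement.

B: What does the drawing name?

A: As drawn, from left to right, this step is a 1,5-shift of an acyl group from oxygen to nitrogen.

B: What did the forecaster make of the nitrogen end?

A: It thought the lone pair on N5 would attack C1 as the bond to O6 loosened. It expected the cyano group to make N5 a weaker nucleophile than a plain alkyl imine, and that should raise the barrier somewhat.

B: And the oxygen end?

A: The forecaster reasoned that O6 would be a good leaving group. It argued that the negative charge should spread through C4, C8 and C7 toward the developing carbonyl at C4, but it mistook the direction: charge from O6 spreads away from that carbonyl, onto C8 and N5.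

B: What about the cyclic arrangement itself?

A: The forecaster assumed that the chain between O6 and N5 would be planar and conjugated. It reasoned that this would keep the barrier in check.

B: So how high did it go?

A: The forecaster judged the weaker nucleophile against the good leaving group. It concluded that the barrier should be that of a nitrogen attack at an ester carbonyl.

B: And the geometry at the top?

A: The forecaster expected a tetrahedral C1 with both bonds stretched to similar, intermediate lengths. It thought the forming bond should be slightly shorter because the nitrogen attack would drive the process.

B: Where on the path did it place that structure?

A: It expected a clearly downhill step, with an amide carbonyl and a conjugated ketone in the product. With a good leaving group as well, the transition state should sit roughly midway.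

B: Before any numbers, read the bonds off the drawing.

A: N5-C1 forms and O6-C1 breaks. N5-C7 drops to a single bond and C7-C8 rises to a double bond. C8-C4 drops to a single bond and C4-O6 rises to a double bond.

B: Is there a saddle point connecting the two ends?

A: The optimised saddle point has a single imaginary frequency of 229i cm-1.

B: What moves in that mode?

A: Of the stretching of the two forming and breaking bonds in the imaginary mode, N5-C1 makes up 82%.

B: Take the new bond, then.

A: The product carries N5-C1 measuring 1.41 Å at the product end of the path, and the optimised saddle point has N5-C1 measuring 1.88 Å at the transition state. The forecast of 1.78 Å for N5-C1 came out 0.10 Å too short, which counts as a hit.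

B: And the old bond to oxygen?

A: The reactant carries O6-C1 measuring 1.40 Å at the reactant end of the path, and the computed saddle point has O6-C1 measuring 1.54 Å at the transition state. The forecast of 1.84 Å for O6-C1 came out 0.30 Å too long. The guess that the forming bond would be slightly shorter does not hold: it is the longer one, and the two lengths lie further apart than forecast.

B: Now the energies. What is the convention?

A: Energies are given in electronic energy at B3LYP-D3(BJ)/def2-TZVP//B3LYP-D3(BJ)/def2-SVP in the gas phase, unless something else is named, and a barrier is counted from the minimum at the reactant end of the path.

B: What does the whole step come to?

A: The calculation has a reaction energy in electronic energy between the minima at the two ends of the path at B3LYP-D3(BJ)/def2-TZVP//B3LYP-D3(BJ)/def2-SVP in the gas phase that comes to -12.2 kcal/mol.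

B: How high is the climb, and how much does it depend on the functional?

A: On the geometries optimised at B3LYP-D3(BJ)/def2-SVP, the saddle point's and those of the minima on both sides, the barrier in electronic energy above the minimum at the reactant end of the path in the gas phase comes to 2.3 kcal/mol at B3LYP-D3(BJ)/def2-SVP, 4.2 kcal/mol at M06-2X/6-31G(d), 2.1 kcal/mol at PBE0-D3(BJ)/def2-TZVP, 3.8 kcal/mol at ωB97X-D/6-311+G(d,p) and 3.8 kcal/mol at B3LYP-D3(BJ)/def2-TZVP. The blind forecast of 22.0 kcal/mol for the barrier in electronic energy above the minimum at the reactant end of the path at B3LYP-D3(BJ)/def2-TZVP//B3LYP-D3(BJ)/def2-SVP in the gas phase came out 18.2 kcal/mol too high.

B: What do the electrons do at the top?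

A: The bond orders are of Wiberg's kind, in the IAO basis and the charges are IAO charges, at B3LYP-D3(BJ)/def2-SVP. The calculation pairs N5 with a charge of -0.31 e at the reactant end of the path with N5 with a charge of -0.21 e at the transition state. For the acetyl carbon, C1 with a charge of 0.55 e at the reactant end of the path stands beside C1 with a charge of 0.51 e at the transition state. The oxygen end has O6 with a charge of -0.32 e at the reactant end of the path beside O6 with a charge of -0.34 e at the transition state.

B: And the chain between the two heteroatoms?

A: Its nitrogen end has N5-C7 with a bond order of 1.61 alongside C7-C8 with a bond order of 1.21. Its oxygen end has C8-C4 with a bond order of 1.51 alongside C4-O6 with a bond order of 1.24.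

B: Then the two bonds at the acetyl carbon. How far have they come?

A: The saddle point has N5-C1 with a bond order of 0.43 and O6-C1 with a bond order of 0.70. N5-C1 stands at 36% of its change in bond order. O6-C1 stands at 25% of its change in bond order. The two forming and breaking bonds have made 30% of their change in bond order on average. The blind forecast that the transition state would be central does not hold: this is an early transition state.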